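Along what path does the reaction `O=[C:4]=[CH2:5].C[C:3]#[C:1]c1ccco1>>C[C:3]1=[C:1](c2ccco2)[C:4](=O)[CH2:5]1` run, in what order do its bonds change, and how high does the energy climb? C1 carries the furyl ring and C3 carries a methyl group, and the two are joined by a triple bond. C4 is the central carbon of `[CH2:5]=[C:4]=O`, bearing the oxygen, and C5 is its methylene end. C5-C3 and C4-C1 are the two bonds that form, and C5-C4 drops to a single bond and C1-C3 to a double bond in the same step. The product `CC1=C(c2ccco2)C(=O)C1` holds a four-membered ring. The step drawn here, read from left to right, is a [2+2] cycloaddition of a ketene with an alkyne to a cyclobutenone.

From the structures, C4 would be the electrophilic site, with its low-lying orbital open to attack by the alkyne pi bond. C4-C1 should therefore form earlier, and C5-C3 should lag. The forecaster reasoned that the attack of C4 on C1 would place a partial cation on C3 stabilised only by the methyl. The transition state should be central, since the alkyne would be a reasonably poor partner. The path should run in a single stage through one transition state, with no intermediate in between. The forecaster judged that the donor furyl ring would lower the barrier somewhat.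

The level is B3LYP-D3(BJ)/def2-SVP in the gas phase and the energies are given in electronic energy, unless something else is named; a barrier is counted from the complex of the two partners. The bond orders are of Wiberg's kind, in the IAO basis. Two pairs of atoms carry the account, C4 with C1 and C5 with C3. In the calculation, at 2% of the stretch of the path in which the bonds change the electronic energy at B3LYP-D3(BJ)/def2-SVP in the gas phase is 14.7 kcal/mol above the complex of the two partners, with C5-C3 at 2.88 Å (bond order 0.01), C4-C1 at 2.32 Å (0.10).

Where does the transition state lie? The transition state lies at 40% of the stretch of the path in which the bonds change. The blind forecast that the transition state would be central holds: judged by how far the bond changes have come at the transition state, 43% on average (under 40% early, over 60% late), the transition state is central; the per cent of the stretch says where it lies on the way, which is another measure.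

Do the two bonds change together or one after the other? The blind forecast that C4-C1 would change before C5-C3 along the path holds: along the path C5-C3 lags behind C4-C1. Bond by bond, C4-C1 is half changed at 34% of the stretch of the path in which the bonds change, and C5-C3 is half changed at 58% of that stretch.

As for the shape of the path, the blind forecast that the path would run in one stage holds: the path runs in one stage.

How high is the saddle point? The calculation gives a 31.9 kcal/mol barrier in electronic energy above the complex of the two partners at ωB97M-V/def2-TZVP//B3LYP-D3(BJ)/def2-SVP in the gas phase and a 26.8 kcal/mol barrier in electronic energy above the complex of the two partners at B3LYP-D3(BJ)/def2-SVP in the gas phase. The blind forecast of 26.0 kcal/mol for the barrier in electronic energy above the complex of the two partners at B3LYP-D3(BJ)/def2-SVP in the gas phase came out 0.8 kcal/mol too low, which counts as a hit.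

Once more at C5-C3 and C4-C1, at 98% of the stretch of the path in which the bonds change the electronic energy at B3LYP-D3(BJ)/def2-SVP in the gas phase is 13.2 kcal/mol below the complex of the two partners, with C5-C3 at 1.68 Å (bond order 0.92), C4-C1 at 1.49 Å (0.98). At 98% of that stretch the path is not yet at its end: the energy there lies 26.8 kcal/mol above the minimum at the product end of the path. The step has a reaction energy in electronic energy between the minima at the two ends of the path at B3LYP-D3(BJ)/def2-SVP in the gas phase that comes to -40.0 kcal/mol.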